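In this reaction, `CO[CH:4]=[C:6]=O.CC(Cl)=[C:3]=[O:9]>>CO[C@H:4]1[C:6](=O)[O:9]/[C:3]1=C(\C)Cl`, which bonds change, and how far does the barrier depend on the kind of calculation?

Two bonds have to be made, C4-C3 and C6-O9, and two double bonds have to give way: C4-C6 drops to a single bond, and C3-O9 drops to a single bond. The step drawn here, read from left to right, is a [2+2] cycloaddition of two ketenes to a 4-alkylidene beta-lactone (the diketene type).

Take the two molecules in turn. In the left-hand ketene, C4 is the end carbon. It carries one hydrogen and a methoxy group, joined through the oxygen of that group, and it has a double bond to C6. C6 is the central carbon of this ketene, with a double bond to C4 on one side and a double bond to an unlabelled oxygen on the other. In the right-hand ketene, the central carbon is C3. It has a double bond to O9 on one side and a double bond on the other to an unlabelled carbon, which carries a methyl group and a chlorine atom. O9 is the terminal oxygen of this ketene.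

The new bond C4-C3 joins the end carbon of the left-hand ketene to the central carbon of the right-hand one. The new bond C6-O9 joins the central carbon of the left-hand ketene to the oxygen of the right-hand one.

The product has a new ring of four atoms, C4, C3, O9 and C6. In it, C4 is a stereocentre bearing the hydrogen and the methoxy group, C6 keeps its unlabelled oxygen as a carbonyl group, and C3 keeps its double bond to the carbon with the methyl group and the chlorine atom.

Both barriers are electronic energies in the gas phase, counted from the separated molecules, on geometries from B3LYP-D3(BJ)/def2-SVP. At B3LYP-D3(BJ)/def2-SVP this step's barrier is 7.2 kcal/mol, at ωB97M-V/def2-TZVP 11.3 kcal/mol: a move by +4.1 kcal/mol. For that change the class's median is +2.4 kcal/mol over 266 steps computed alike; eight of ten lie between +0.7 kcal/mol and +3.4 kcal/mol; this step lies over the upper end of that span. What to allow for on a next step of this class computed alike: 1.7 kcal/mol around the barrier at B3LYP-D3(BJ)/def2-SVP with the class's median added, as in eight of ten or more of these steps. For this step the sum is 9.6 kcal/mol and the barrier at ωB97M-V/def2-TZVP 11.3 kcal/mol: 1.7 kcal/mol apart, within the allowance.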